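`CCC(=O)[C:1](/[CH:7]=[N:9]/C)=[CH:6]/[O:2][SiH:8](C)C`

Let us start with what stands on the board. O2 carries a silicon, Si8, and Si8 bears two methyl groups and its own hydrogen. O2 is bonded to C6, and C6 is double-bonded to C1. C1 carries a propanoyl group and also C7. C7 is double-bonded to N9, and N9 bears a methyl group. Reading along the chain, we pass through O2, C6, C1, C7 and N9, five atoms with the silicon at one end and a bare nitrogen at the other.

Here is the whole reaction as drawn: `CCC(=O)[C:1](/[CH:7]=[N:9]/C)=[CH:6]/[O:2][SiH:8](C)C>>CCC(=O)/[C:1](=[CH:7]/[N:9](C)[SiH:8](C)C)[CH:6]=[O:2]`.

As drawn, from left to right, this step is a 1,5-shift of a silyl group from oxygen to nitrogen.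

Now we read across the arrow. N9-Si8 forms and O2-Si8 breaks. C6-O2 rises to a double bond, and so does C1-C7. N9-C7 drops to a single bond, and C1-C6 drops to a single bond. On the right, N9 holds both the methyl group and the silicon, and the propanoyl group is still on C1.

How high is the saddle point between these two structures? And how far does that number differ from one level to the next? The saddle point and the minima on both sides are optimised at B3LYP-D3(BJ)/def2-SVP in the gas phase. Every other level we write down is a single point on those geometries. For the energies, energies are given in electronic energy at B3LYP-D3(BJ)/def2-SVP in the gas phase, unless something else is named, and a barrier is counted from the reactant at its lowest located minimum. We take the levels name by name. On the geometries optimised at B3LYP-D3(BJ)/def2-SVP, the saddle point's and those of the minima on both sides, the barrier in electronic energy above the reactant at its lowest located minimum in the gas phase comes to 2.0 kcal/mol at B3LYP-D3(BJ)/def2-SVP, 2.4 kcal/mol at B3LYP/6-31G(d), 2.5 kcal/mol at M06-2X/6-311+G(d,p), 1.6 kcal/mol at M06-2X/6-31G(d), 2.4 kcal/mol at ωB97X-D/6-311+G(d,p) and 1.7 kcal/mol at ωB97X-D/def2-SVP.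

Now the two ends of the arrow. What does each level give for them? We begin the column with a reaction energy of -2.8 kcal/mol in electronic energy between the separate, relaxed molecules of the two sides at B3LYP-D3(BJ)/def2-SVP in the gas phase. Beneath it the calculation places a reaction energy of -1.4 kcal/mol in electronic energy between the separate, relaxed molecules of the two sides at B3LYP/6-31G(d)//B3LYP-D3(BJ)/def2-SVP in the gas phase. The next two entries are a reaction energy of -2.5 kcal/mol in electronic energy between the separate, relaxed molecules of the two sides at M06-2X/6-311+G(d,p)//B3LYP-D3(BJ)/def2-SVP in the gas phase and a reaction energy of -2.1 kcal/mol in electronic energy between the separate, relaxed molecules of the two sides at M06-2X/6-31G(d)//B3LYP-D3(BJ)/def2-SVP in the gas phase. The column closes with a reaction energy of -3.7 kcal/mol in electronic energy between the separate, relaxed molecules of the two sides at ωB97X-D/6-311+G(d,p)//B3LYP-D3(BJ)/def2-SVP in the gas phase and a reaction energy of -3.4 kcal/mol in electronic energy between the separate, relaxed molecules of the two sides at ωB97X-D/def2-SVP//B3LYP-D3(BJ)/def2-SVP in the gas phase.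

Back to the barrier. How far does each single-point level stand from the level of the geometry? We keep the order we used for the barriers.

Set against B3LYP-D3(BJ)/def2-SVP, B3LYP/6-31G(d)//B3LYP-D3(BJ)/def2-SVP moves the barrier, counted from the reactant at its lowest located minimum, by 0.4 kcal/mol, which counts as about the same, both in electronic energy in the gas phase. Next on our list, set against B3LYP-D3(BJ)/def2-SVP, M06-2X/6-311+G(d,p)//B3LYP-D3(BJ)/def2-SVP moves the barrier, counted from the reactant at its lowest located minimum, by 0.5 kcal/mol, which counts as about the same, both in electronic energy in the gas phase. Then, set against B3LYP-D3(BJ)/def2-SVP, M06-2X/6-31G(d)//B3LYP-D3(BJ)/def2-SVP moves the barrier, counted from the reactant at its lowest located minimum, by 0.4 kcal/mol, which counts as about the same, both in electronic energy in the gas phase. The following line on the board says that, set against B3LYP-D3(BJ)/def2-SVP, ωB97X-D/6-311+G(d,p)//B3LYP-D3(BJ)/def2-SVP moves the barrier, counted from the reactant at its lowest located minimum, by 0.4 kcal/mol, which counts as about the same, both in electronic energy in the gas phase. Finally, set against B3LYP-D3(BJ)/def2-SVP, ωB97X-D/def2-SVP//B3LYP-D3(BJ)/def2-SVP moves the barrier, counted from the reactant at its lowest located minimum, by 0.3 kcal/mol, which counts as about the same, both in electronic energy in the gas phase.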